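`C=[C:1]1[CH-:7][C@@H:4](C)[N@+:8]1(C)N`

The bonds that change lie in a ring of four atoms: C1, C7, C4 and N8. In the reactant `C=[C:1]1[CH-:7][C@@H:4](C)[N@+:8]1(C)N` these four atoms are the ring itself. N8 carries a formal positive charge, a methyl group and an amino group, and it is bonded to both C1 and C4. C7 carries the formal negative charge and stands between C1 and C4. C4 bears a methyl group, and C1 bears a methylene group outside the ring.

The product `C=[C:1](/[CH:7]=[CH:4]/C)[N:8](C)N` is an open chain. N8 is still bonded to C1 and has no formal charge, and C7 has none either. Reading one drawing against the other, N8-C4 breaks, and C7-C4 rises to a double bond. The whole change is written as `C=[C:1]1[CH-:7][C@@H:4](C)[N@+:8]1(C)N>>C=[C:1](/[CH:7]=[CH:4]/C)[N:8](C)N`.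

Three things are open. How does the path run? Where on it does the transition state lie? How high is the barrier?

The course of the path is taken up at the start, and the calculation finds that the path runs in one stage.

To follow a bond along the path, a measure of it is needed beside its length: the bond orders are of Wiberg's kind, in the IAO basis. An energy scale is needed as well: unless something else is named, an energy here is an electronic energy at B3LYP-D3(BJ)/def2-SVP in the gas phase, and a barrier is counted from the minimum at the reactant end of the path.

The bond to watch is the one between the charged nitrogen and the carbon that bears the methyl group. How long is it at the top of the path, and what bond order does it keep there? The calculation gives that at 29% of the stretch of the path in which the bonds change the electronic energy at B3LYP-D3(BJ)/def2-SVP in the gas phase is 6.4 kcal/mol above the minimum at the reactant end of the path, with N8-C4 at 1.84 Å (bond order 0.59).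

Is this point the transition state? According to the calculation, the transition state comes at 29% of the stretch of the path in which the bonds change. As for its character, judged by how far the bond changes have come, the transition state is early.

How high is the climb, then? Along the path itself the calculation gives a barrier of 6.4 kcal/mol in electronic energy above the minimum at the reactant end of the path at B3LYP-D3(BJ)/def2-SVP in the gas phase. A second level on the same geometry gives a barrier of 9.1 kcal/mol in electronic energy above the minimum at the reactant end of the path at ωB97M-V/def2-TZVP//B3LYP-D3(BJ)/def2-SVP in the gas phase.

Where does the breaking bond pass the middle of its change? By the calculation, N8-C4 reaches half of its change at 41% of the stretch of the path in which the bonds change.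

What remains is the product end of the stretch. There the thing to look at is the distance between the nitrogen and the carbon it has let go, what bond order is left between them, and where the energy stands against the starting minimum. The calculation finds that at 100% of the stretch of the path in which the bonds change the electronic energy at B3LYP-D3(BJ)/def2-SVP in the gas phase is -15.4 kcal/mol above the minimum at the reactant end of the path, with N8-C4 at 2.39 Å (bond order 0.05).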